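How close can somebody come to the barrier and the transition state of this step from the structures alone?

That is a fair thing to ask, and it helps to begin with what the forecaster had in hand. The forecaster could see the structures, the bonds that change, the level and the medium; it could see no number of the calculation.

Here is the step as drawn: `C[N:6]=[N+:8]=[N-:3].CCCC[C:9]#[CH:1]>>CCCC[c:9]1[n:3][n:8][n:6](C)[cH:1]1`. As drawn, from left to right, this step is a 1,3-dipolar cycloaddition of an azide to an alkyne. Partner A is `C[N:6]=[N+:8]=[N-:3]`, which bears N3, N6 and N8, and partner B is `[CH:1]#[C:9]CCCC`, which bears C1 and C9.

Let us read the drawing slowly. N6 carries the methyl group, N8 stands in the middle of the chain and N3 is its free end. C1 is the alkyne carbon with the hydrogen, and C9 carries the butyl chain. Two bonds form, N6-C1 and N3-C9, and the product is a ring of five atoms.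

Now follow the forecast. The forecaster reasoned that the alkyl groups on the two partners would polarize the interaction only weakly. It expected large frontier orbital gaps, and it expected the barrier to reflect them. The forecaster expected the butyl chain on C9 to slow the approach at that carbon. It reasoned that N3-C9 should be the longer forming bond, and that N6-C1 at the open terminal carbon should be the shorter. The forecaster thought that both distances would lie roughly midway along the reaction coordinate. The release of energy in an exothermic step should pull the saddle point toward the reactants, and the height of the barrier should hold it back. The forecaster concluded that the transition state should be central.

Now let us go through the calculation, one item at a time. Start with the new bond at the terminal carbon. The optimised structure has N6-C1 measuring 2.18 Å at the transition state. The forecast of 2.15 Å for N6-C1 proved 0.03 Å too short, which counts as a hit.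

Move on to the other new bond. The calculation shows N3-C9 measuring 2.19 Å. The forecast of 2.25 Å for N3-C9 proved 0.06 Å too long, which counts as a hit.

Side by side, N6-C1 at the transition state, 2.18 Å, and N3-C9, 2.19 Å, are about the same. To give those lengths a scale, the computed path has N6-C1 measuring 1.36 Å at the product end of the path and N3-C9 measuring 1.37 Å.

Next comes the height of the climb, and energies need a convention: unless something else is named, an energy here is an electronic energy at M06-2X/def2-TZVP on geometries from B3LYP-D3(BJ)/def2-SVP in the gas phase and a barrier is counted from the complex of the two partners. Two barriers belong here. The first is a barrier that comes to 14.7 kcal/mol above the separated molecules, in electronic energy at B3LYP-D3(BJ)/def2-SVP in the gas phase. The second is a barrier that comes to 26.2 kcal/mol above the complex of the two partners, in electronic energy at M06-2X/def2-TZVP//B3LYP-D3(BJ)/def2-SVP in the gas phase. The blind forecast of 25.0 kcal/mol for the barrier in electronic energy above the complex of the two partners at M06-2X/def2-TZVP//B3LYP-D3(BJ)/def2-SVP in the gas phase proved 1.2 kcal/mol too low, which counts as a hit.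

How is the cost shared between the partners? The electronic distortion energy of partner A at B3LYP-D3(BJ)/def2-SVP in the gas phase, 18.5 kcal/mol, is larger than that of partner B, 7.6 kcal/mol. Against this stands an electronic interaction energy of -11.3 kcal/mol between the two distorted partners at the transition state at B3LYP-D3(BJ)/def2-SVP in the gas phase. The step as a whole comes with a reaction energy that comes to -67.8 kcal/mol between the minima at the two ends of the path, in electronic energy at M06-2X/def2-TZVP//B3LYP-D3(BJ)/def2-SVP in the gas phase.

The last question is the look of the transition state, and for that we need one more convention: bond orders are Wiberg bond orders in the IAO basis and charges are IAO charges, at B3LYP-D3(BJ)/def2-SVP. The calculation has a bond order of 0.28 for N6-C1 at the transition state and a bond order of 0.29 for N3-C9. In the same structure we find a bond order of 1.46 for N6-N8, a bond order of 2.11 for N8-N3 and a bond order of 2.54 for C1-C9. Along the path N6-C1 and N3-C9 change together, and the path runs in one stage. On average the two forming bonds stand at 22% of their change in bond order at the transition state. The blind forecast that the transition state would be central does not hold: the saddle point is early.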